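As drawn, the step is `[CH2:7]=[S+:2][O-:6].C[C:8]#[C:5]C(F)F>>C[C:8]1=[C:5](C(F)F)[CH2:7][S:2][O:6]1`. The methylene carbon C7 is doubly bonded to S2, which carries a formal positive charge, and S2 is bonded to O6, which carries a formal negative charge. In the other partner, the alkyne carbon C5 bears a difluoromethyl group and the alkyne carbon C8 bears a methyl group. Two bonds form, C7-C5 and O6-C8. C7-S2 drops to a single bond, and C5-C8, a triple bond in the alkyne, stands as a double bond in the product. So the carbon with the difluoromethyl group ends up on C7, and the carbon with the methyl group ends up on O6. The step drawn here, read from left to right, is a 1,3-dipolar cycloaddition of a sulfine (a thiocarbonyl oxide) to an alkyne.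

At the saddle point the reacting atoms form a ring of five atoms. That saddle point and the minima on both sides were optimised at B3LYP-D3(BJ)/def2-SVP, and every other level in this discussion is a single point on those geometries. How high is the barrier at the geometry's own level? What does each of the other levels give for this saddle point, and how far does each number stand from the geometry's own? What follows is electronic energy at B3LYP-D3(BJ)/def2-SVP in the gas phase wherever nothing else is named, with each barrier counted from the complex of the two partners.

The calculation gives a 17.7 kcal/mol barrier in electronic energy above the complex of the two partners at B3LYP-D3(BJ)/def2-SVP in the gas phase. Set the dispersion term aside and there stands a 20.2 kcal/mol barrier in electronic energy above the complex of the two partners at B3LYP/def2-SVP//B3LYP-D3(BJ)/def2-SVP in the gas phase. The other basis set brings a 19.4 kcal/mol barrier in electronic energy above the complex of the two partners at B3LYP/6-31G(d)//B3LYP-D3(BJ)/def2-SVP in the gas phase. With the dispersion term restored comes a 16.9 kcal/mol barrier in electronic energy above the complex of the two partners at B3LYP-D3(BJ)/6-31G(d)//B3LYP-D3(BJ)/def2-SVP in the gas phase. The next level in the series yields a 20.3 kcal/mol barrier in electronic energy above the complex of the two partners at PBE0-D3(BJ)/def2-TZVP//B3LYP-D3(BJ)/def2-SVP in the gas phase. The final level brings a 24.2 kcal/mol barrier in electronic energy above the complex of the two partners at ωB97M-V/def2-TZVP//B3LYP-D3(BJ)/def2-SVP in the gas phase.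

How much energy separates the two ends of the path? The calculation has a reaction energy of -60.1 kcal/mol in electronic energy between the minima at the two ends of the path at B3LYP-D3(BJ)/def2-SVP in the gas phase. Set the dispersion term aside and there stands a reaction energy of -57.9 kcal/mol in electronic energy between the minima at the two ends of the path at B3LYP/def2-SVP//B3LYP-D3(BJ)/def2-SVP in the gas phase. The other basis set brings a reaction energy of -57.5 kcal/mol in electronic energy between the minima at the two ends of the path at B3LYP/6-31G(d)//B3LYP-D3(BJ)/def2-SVP in the gas phase. With the dispersion term restored comes a reaction energy of -59.6 kcal/mol in electronic energy between the minima at the two ends of the path at B3LYP-D3(BJ)/6-31G(d)//B3LYP-D3(BJ)/def2-SVP in the gas phase. The remaining two levels give a reaction energy of -52.9 kcal/mol in electronic energy between the minima at the two ends of the path at PBE0-D3(BJ)/def2-TZVP//B3LYP-D3(BJ)/def2-SVP in the gas phase and a reaction energy of -50.3 kcal/mol in electronic energy between the minima at the two ends of the path at ωB97M-V/def2-TZVP//B3LYP-D3(BJ)/def2-SVP in the gas phase.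

Each barrier can now be placed beside the one at the geometry's own level, in the same order. For the dispersion term itself, at B3LYP-D3(BJ)/def2-SVP, in electronic energy, the D3(BJ) dispersion term lowers the barrier, counted from the complex of the two partners, by 2.5 kcal/mol. On the other basis set, set against B3LYP-D3(BJ)/def2-SVP, B3LYP/6-31G(d)//B3LYP-D3(BJ)/def2-SVP raises the barrier, counted from the complex of the two partners, by 1.7 kcal/mol, both in electronic energy in the gas phase (this shift includes the effect of dropping the dispersion correction). With the dispersion term restored there, set against B3LYP-D3(BJ)/def2-SVP, B3LYP-D3(BJ)/6-31G(d)//B3LYP-D3(BJ)/def2-SVP moves the barrier, counted from the complex of the two partners, by 0.8 kcal/mol, which counts as about the same, both in electronic energy in the gas phase. Next in the series, set against B3LYP-D3(BJ)/def2-SVP, PBE0-D3(BJ)/def2-TZVP//B3LYP-D3(BJ)/def2-SVP raises the barrier, counted from the complex of the two partners, by 2.6 kcal/mol, both in electronic energy in the gas phase. Finally, set against B3LYP-D3(BJ)/def2-SVP, ωB97M-V/def2-TZVP//B3LYP-D3(BJ)/def2-SVP raises the barrier, counted from the complex of the two partners, by 6.5 kcal/mol, both in electronic energy in the gas phase.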